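`C=C[N:9]=[N+:5]=[N-:3].C[C:2](C(=O)C(F)(F)F)=[CH2:1]`

On N9 of the azide in `C=C[N:9]=[N+:5]=[N-:3].C[C:2](C(=O)C(F)(F)F)=[CH2:1]>>C=C[N:9]1[N:5]=[N:3][CH2:1][C@:2]1(C)C(=O)C(F)(F)F` sits a vinyl group. On C2 of its partner sit a methyl group and a carbonyl group carrying a trifluoromethyl group, and C1 is a bare methylene end. Two bonds form, N9-C2 and N3-C1, while C2-C1 drops to a single bond and N9-N5 drops to a single bond. The second member, `CC[N:9]=[N+:5]=[N-:3].C[C:2](C(=O)C(F)(F)F)=[CH2:1]>>CC[N:9]1[N:5]=[N:3][CH2:1][C@:2]1(C)C(=O)C(F)(F)F`, differs in one place: its azide `CC[N:9]=[N+:5]=[N-:3]` carries an ethyl group on N9 in place of the vinyl group. The varied group therefore stands directly on an atom that gains a bond, and its carbon is attached to N9 in both members. The vinyl group has a carbon-carbon double bond next to N9, and the ethyl group has single bonds alone. Neither group gains or loses a bond in the step as drawn.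

What does this one exchange do to the barrier? How far has N9-C2, the bond at the changed atom, come at each transition state, and how does N3-C1 stand beside it? Where does each member end?

For the energies, what follows is electronic energy at ωB97M-V/def2-TZVP on geometries from B3LYP-D3(BJ)/def2-SVP in the gas phase, with each barrier counted from the separated molecules, wherever nothing else is named. In the calculation, from the vinyl member to the ethyl member the barrier in electronic energy above the separated molecules at ωB97M-V/def2-TZVP//B3LYP-D3(BJ)/def2-SVP in the gas phase goes down by 1.3 kcal/mol, from 18.0 kcal/mol to 16.7 kcal/mol.

In each member the transition state has the reacting atoms in a ring of five atoms, and the carbonyl group on C2 stands s-trans, its oxygen on the side of its bond to C2 away from the double bond C2-C1. For the progress of the bonds, bond orders are Wiberg bond orders in the IAO basis, at B3LYP-D3(BJ)/def2-SVP. Taking N9-C2 and then N3-C1, the two members are about the same in the mean share of their change in bond order that the two forming bonds have made, the share of its change in bond order that N9-C2 has made, the share of its change in bond order that N3-C1 has made and the synchronicity, all at the transition state. Within the ethyl member, at the transition state of the ethyl member, N3-C1 is further along than N9-C2. As for the position along the path, the transition state is early in both members.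

The step closes a five-membered ring of N9, N5, N3, C1 and C2, drawn for the vinyl member as `C=C[N:9]1[N:5]=[N:3][CH2:1][C@:2]1(C)C(=O)C(F)(F)F`, with the varied group on N9 right beside the methyl and carbonyl groups on C2. At this end of the path, the reaction energy in electronic energy between the separate, relaxed molecules of the two sides at ωB97M-V/def2-TZVP//B3LYP-D3(BJ)/def2-SVP in the gas phase for the ethyl member, -26.1 kcal/mol, is higher than that for the vinyl member, -27.7 kcal/mol. For the level that supplied the geometries, the barrier in electronic energy above the separated molecules at B3LYP-D3(BJ)/def2-SVP in the gas phase for the vinyl member, 10.8 kcal/mol, is higher than that for the ethyl member, 9.1 kcal/mol.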